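`[CH:8]#[N+:9][CH2-:1].c1ccc(CC[C:7]#[CH:6])cc1>>c1ccc(CC[C:7]2=[CH:6][CH2:1][N:9]=[CH:8]2)cc1`
`[CH:8]#[N+:9][CH2-:1].CC(C)(C)OC[C:7]#[CH:6]>>CC(C)(C)OC[C:7]1=[CH:6][CH2:1][N:9]=[CH:8]1`

Taken from left to right as drawn, each of the two reactions is a 1,3-dipolar cycloaddition of a nitrile ylide to an alkyne.

One group is swapped between the two: the benzyl member has a benzyl group where the tert-butoxy member has a tert-butoxy group. On the left-hand side of both stand two molecules, the same nitrile ylide and a terminal alkyne. The ylide runs C8, N9, C1: C8 is a terminal carbon with one hydrogen, triple-bonded to N9, which carries the positive charge, and N9 is bonded to C1, a methylene carbon with the negative charge. In the alkyne, the terminal carbon C6 is triple-bonded to C7. On the right-hand side stands one molecule with a five-membered ring. Its ring atoms are C7, C6, C1, N9 and C8, with no formal charges. Bonds the right-hand side has and the left-hand side lacks: C8-C7 and C1-C6, both new single bonds. No connection between atoms is lost: C7-C6 is drawn as a double bond in the ring, and the carbon-nitrogen triple bond of the ylide is now a double bond. Where the swapped group sits: in each member a methylene carbon is bonded to C7, and the group hangs on that methylene, in the alkyne and in the ring alike. Its point of attachment is two bonds from C7, on no atom whose bonds change and next to none.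

Neither kind of energy has structures of its own: structures and harmonic frequencies are those of B3LYP-D3(BJ)/def2-SVP; two reaction energies within 1.0 kcal/mol of each other are too close to call; otherwise the more negative one is named as the lower; for both members the reaction energy is taken between the separate, relaxed molecules of the two sides, right-hand side less left-hand side; the level B3LYP-D3(BJ)/def2-SVP and the gas phase are common to the four reaction energies; free energy is meant at 298.15 K, with each molecule as an ideal gas at 1 atm; a product that is one molecule has less free motion than the two reactants had, and only the free energy counts that loss of entropy.

For the reaction energy in electronic energy the calculation returns -92.8 kcal/mol for the benzyl member and -94.1 kcal/mol for the tert-butoxy member; the difference comes to 1.3 kcal/mol, and the lower value belongs to the tert-butoxy member.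

In free energy, -73.6 kcal/mol is computed as the reaction energy of the benzyl member, -76.2 kcal/mol as that of the tert-butoxy member: a difference of 2.6 kcal/mol, and the tert-butoxy member lies lower.

Run the tert-butoxy member's reaction forwards and the benzyl member's backwards, on paper: the energy of that exchange is the tert-butoxy member's reaction energy less the benzyl member's.

As the kind of energy changes, the benzyl member's reaction energy shifts by +19.2 kcal/mol, the tert-butoxy member's by +17.9 kcal/mol; with its sign, the difference is -1.3 kcal/mol before and -2.6 kcal/mol after the change, 1.3 kcal/mol apart.

For this class the count runs over 330 pairs, which draw on 305 reactions: the median sizes are 19.2 kcal/mol for the shift of a reaction energy and 0.4 kcal/mol for the change of a difference; in eight pairs out of ten the change stays at 0.8 kcal/mol or less; 193 pairs can be ranked in electronic energy, and in free energy the ranking is unchanged in 169, reversed in none and lost, as too close, in 24; this pair is one of the pairs counted for the class.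

If a pair is a new one of this class, take the difference as it stands in electronic energy and use that value in free energy: eight pairs out of ten stay within 0.8 kcal/mol; the lower member stays the lower in 169 of 193 pairs that can be ranked; for a single reaction energy the median shift is 19.2 kcal/mol: at least twice a difference's 0.4 kcal/mol; whether the harmonic treatment is right in itself, these counts do not say.

The rule, applied to this pair, misses by 1.3 kcal/mol, outside the 0.8 kcal/mol allowed; and the tert-butoxy member keeps the lower reaction energy from electronic energy to free energy.

How often such an estimate holds was counted on some computed cases of the class; for further cases it may hold less often.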